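Which bonds change in `O=[C:5]=[C:7](Cl)Cl.CCC[C:2]#[C:8]C>>CCC[C:2]1=[C:8](C)[C:5](=O)[C:7]1(Cl)Cl`, what does the transition state look like, and how high is the barrier?

Two bonds have to form, C7-C2 and C5-C8. C7-C5 is drawn double on the left and drops to a single bond, and C8-C2 is drawn triple on the left and double on the right. The step drawn here, read from left to right, is a [2+2] cycloaddition of a ketene with an alkyne to a cyclobutenone. Partner A is `O=[C:5]=[C:7](Cl)Cl`, which bears C5 and C7, and partner B is `C[C:8]#[C:2]CCC`, which bears C2 and C8. Each new bond joins one atom of partner A to one atom of partner B: C7 pairs with C2, and C5 pairs with C8. C5 carries the oxygen, and C7 carries two chlorine atoms. C2 carries a propyl chain, and C8 carries a methyl group. The product ring holds four carbon atoms. Two questions stay open from the drawing. Do the two new bonds grow at an equal pace? Which partner gives electrons?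

The optimised saddle point has C7-C2 at 2.78 Å and C5-C8 at 1.75 Å at the transition state, and it has a single imaginary frequency of 158i cm-1. The finished ring has C7-C2 at 1.52 Å at the product end of the path and C5-C8 at 1.49 Å. The charges are IAO charges and the bond orders are of Wiberg's kind, in the IAO basis, at B3LYP-D3(BJ)/def2-SVP. How far has each new bond come in order? The saddle point carries C7-C2 with a bond order of 0.10 at the transition state and C5-C8 with a bond order of 0.53. C7-C2 has made 10% of its change in bond order, while C5-C8 has made 51% of its change in bond order. At the transition state, C7-C2 is less advanced than C5-C8. The two multiple bonds of the starting molecules appear there as C7-C5 with a bond order of 1.44 at the transition state and C8-C2 with a bond order of 2.23. What moves in the imaginary mode? C5-C8 makes up 95% of the stretching of the two forming bonds in the imaginary mode, and C7-C2 makes up 5% of the stretching of the two forming bonds in the imaginary mode. Where does the transition state lie between reactant and product? On average the two forming bonds stand at 31% of their change in bond order at the transition state, and this is an early transition state.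

Now the electrons. Partner B has given up 0.35 e of charge at the transition state, and partner A has taken up 0.35 e of charge at the transition state. The carbon that carries the oxygen appears as C5 with a charge of 0.42 e at the reactant end of the path and then C5 with a charge of 0.30 e at the transition state.

How high is the climb to this structure? The setting, unless another is named: free energy (low modes after Grimme, 1 atm), ωB97M-V/def2-TZVP//B3LYP-D3(BJ)/def2-SVP, the gas phase, with a barrier measured from the separated molecules. The calculation gives a barrier of 24.6 kcal/mol in free energy (low modes after Grimme, 1 atm) above the separated molecules at ωB97M-V/def2-TZVP//B3LYP-D3(BJ)/def2-SVP in the gas phase. Where does the step end? Its end comes with a reaction energy of -40.9 kcal/mol in free energy (low modes after Grimme, 1 atm) between the separate, relaxed molecules of the two sides at ωB97M-V/def2-TZVP//B3LYP-D3(BJ)/def2-SVP in the gas phase.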